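`C1CC1[N+:6](=[CH2:1])[O-:8].c1cncc(C[C:4]#[CH:5])c1`

The question: what does exchanging the propyl group for a 3-pyridyl group on the alkyne do to the cycloaddition with the cyclopropyl nitrone?

At the transition state the reacting atoms form a ring of five atoms: C1, N6, O8, C5 and C4. The reaction as drawn for the 3-pyridyl member is `C1CC1[N+:6](=[CH2:1])[O-:8].c1cncc(C[C:4]#[CH:5])c1>>c1cncc(C[C:4]2=[CH:5][O:8][N:6](C3CC3)[CH2:1]2)c1`. Two bonds form, C1-C4 and O8-C5. C1-N6 drops to a single bond. C4-C5 is triple in the alkyne and double in the product.

The propyl member is the same reaction with `[CH:5]#[C:4]CCCC` as the alkyne. Both alkynes carry a methylene group on C4, and the varied group stands on that methylene. It sits one atom away from C4, an atom of a new bond, and further off from the other ring atoms. The 3-pyridyl group brings a ring nitrogen, the propyl group a saturated chain. The cyclopropyl group on N6 and the methylene end C1 are the same in both members.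

Three things are open. Does a change at this distance touch the barrier? Do the transition states differ at the ring atoms? Where does each step end?

Energies come first, and unless something else is named, barriers are counted from the separated molecules and given in electronic energy, in the gas phase, at ωB97M-V/def2-TZVP//B3LYP-D3(BJ)/def2-SVP. For the barrier, the calculation finds that from the propyl member to the 3-pyridyl member the barrier in electronic energy above the separated molecules at ωB97M-V/def2-TZVP//B3LYP-D3(BJ)/def2-SVP in the gas phase goes down by 3.1 kcal/mol, from 16.0 kcal/mol to 12.9 kcal/mol.

Now the transition states. By bond order is meant the Wiberg bond order in the IAO basis, by charge the IAO charge, at B3LYP-D3(BJ)/def2-SVP. The transition state is early in both members.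

The varied group stands nearest to C4. The bond to ask about is C1-C4, then O8-C5, and then the charges on the ring atoms. How far has each new bond come in each member, and what charge sits on C1, O8, C4 and C5? In the optimised structures, the two members are about the same in the share of its change in bond order that C1-C4 has made, the share of its change in bond order that O8-C5 has made, the charge on C1, the charge on O8, the charge on C4 and the charge on C5, all at the transition state.

Next comes the end of the step. Both products hold the new five-membered ring, with C4-C5 as its double bond. Here the calculation has it that the reaction energy in electronic energy between the separate, relaxed molecules of the two sides at ωB97M-V/def2-TZVP//B3LYP-D3(BJ)/def2-SVP in the gas phase for the propyl member, -48.8 kcal/mol, is higher than that for the 3-pyridyl member, -51.5 kcal/mol.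

Last, the barriers can be read from the level of the geometries themselves: the barrier in electronic energy above the separated molecules at B3LYP-D3(BJ)/def2-SVP in the gas phase for the propyl member, 11.1 kcal/mol, is higher than that for the 3-pyridyl member, 7.8 kcal/mol.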